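Let us start with what sits around the reacting atoms: `C[n:1]1[n:7][n:8][c:2](C2OCCO2)[n:3]1>>C[N-:1][N+:3]#[C:2]C1OCCO1.[N:7]#[N:8]`. On the left, the methyl group stands on N1 and the dioxolane ring stands on C2. N3 is bonded to both of those atoms. The tetrazole is a five-membered ring. N7 and N8 are bonded to each other and complete the ring on its far side, with N7 on N1 and N8 on C2. Two bonds must break, C2-N8 and N1-N7. N7 and N8 leave as dinitrogen. The chain N1, N3, C2 remains on the right, with a formal negative charge on N1 and a formal positive charge on N3. As drawn, from left to right, this step is a loss of dinitrogen from a 2,5-disubstituted tetrazole to a nitrile imine.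

Now, what would we say from the drawing alone? The forecaster reasoned that the barrier would carry the loss of the delocalized ring before the new dinitrogen triple bond is formed. It expected the methyl group and the dioxolane ring to do little to that barrier either way. For the overall balance, the forecaster argued that the strong triple bond of dinitrogen would pay back part of the cost. It also reasoned that breaking up the ring and creating a charge-separated dipole would offset that gain. The balance should then be uphill.

How high is the climb? Energies are given in electronic energy at ωB97M-V/def2-TZVP//B3LYP-D3(BJ)/def2-SVP in the gas phase, unless something else is named, and a barrier is counted from the reactant at its lowest located minimum. The calculation gives a 52.0 kcal/mol barrier in electronic energy above the reactant at its lowest located minimum at ωB97M-V/def2-TZVP//B3LYP-D3(BJ)/def2-SVP in the gas phase. The blind forecast of 43.0 kcal/mol for the barrier in electronic energy above the reactant at its lowest located minimum at ωB97M-V/def2-TZVP//B3LYP-D3(BJ)/def2-SVP in the gas phase came out 9.0 kcal/mol too low.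

Let us walk along the kinds of energy on the board. Zero-point energy comes next, and we write down a 48.0 kcal/mol barrier in electronic energy with zero-point energy above the reactant at its lowest located minimum at ωB97M-V/def2-TZVP//B3LYP-D3(BJ)/def2-SVP in the gas phase. For enthalpy we write a 48.7 kcal/mol barrier in enthalpy above the reactant at its lowest located minimum at ωB97M-V/def2-TZVP//B3LYP-D3(BJ)/def2-SVP in the gas phase. The free energy gives a 47.2 kcal/mol barrier in free energy (harmonic, 1 atm) above the reactant at its lowest located minimum at ωB97M-V/def2-TZVP//B3LYP-D3(BJ)/def2-SVP in the gas phase. Turning to the low modes, we note a 47.4 kcal/mol barrier in free energy (low modes after Grimme, 1 atm) above the reactant at its lowest located minimum at ωB97M-V/def2-TZVP//B3LYP-D3(BJ)/def2-SVP in the gas phase.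

The standard state of a free energy for a dissolved species is the reference concentration at which that species is counted, a molar concentration in place of a pressure. The harmonic entry on that footing is a 47.2 kcal/mol barrier in free energy (harmonic, 1 M) above the reactant at its lowest located minimum at ωB97M-V/def2-TZVP//B3LYP-D3(BJ)/def2-SVP in the gas phase. Its partner on the board is a 47.4 kcal/mol barrier in free energy (low modes after Grimme, 1 M) above the reactant at its lowest located minimum at ωB97M-V/def2-TZVP//B3LYP-D3(BJ)/def2-SVP in the gas phase.

Where does the step lead? The computed path has a reaction energy of 24.5 kcal/mol in electronic energy between the minima at the two ends of the path at B3LYP-D3(BJ)/def2-SVP in the gas phase. The same path has a reaction energy of 25.6 kcal/mol in electronic energy between the minima at the two ends of the path at ωB97M-V/def2-TZVP//B3LYP-D3(BJ)/def2-SVP in the gas phase. The products show a reaction energy of 27.2 kcal/mol in electronic energy between the separate, relaxed molecules of the two sides at ωB97M-V/def2-TZVP//B3LYP-D3(BJ)/def2-SVP in the gas phase. The blind forecast of 18.0 kcal/mol for the reaction energy in electronic energy between the separate, relaxed molecules of the two sides at ωB97M-V/def2-TZVP//B3LYP-D3(BJ)/def2-SVP in the gas phase came out 9.2 kcal/mol too low.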